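`C/[N+:6]([CH2-:8])=[CH:4]/C#N.CC(=O)N[CH:3]=[CH2:1]>>CC(=O)N[C@H:3]1[C@@H:4](C#N)[N:6](C)[CH2:8][CH2:1]1`

`C/[N+:6]([CH2-:8])=[CH:4]/C#N.C[CH:3]=[CH2:1]>>C[N:6]1[CH2:8][CH2:1][C@H:3](C)[C@@H:4]1C#N`

Taken from left to right as drawn, the one reaction is a 1,3-dipolar cycloaddition of an azomethine ylide to an alkene and so is the other.

Both reactions start from the same azomethine ylide: N6 carries a methyl group, a plus charge and a double bond to C4, which bears the cyano group, and C8 is a methylene end with the minus charge. Beside it on the left-hand side stands an alkene, C3 double-bonded to C1, with C1 as a bare methylene end. On the right-hand side of each reaction stands one neutral molecule, built around a five-membered ring of N6, C8, C1, C3 and C4. That ring comes from two new bonds: C4-C3 forms, and C8-C1 forms. C3-C1 drops to a single bond, and the carbon-nitrogen double bond of the ylide is a single bond on the right, with both charges gone. Nothing leaves: every atom of the two starting molecules is in the product. The one group that is changed is the one on C3, an acetamido group bonded through its nitrogen in the acetamido member and a methyl group in the methyl member. On both sides of each reaction this group sits directly on C3, an atom whose bonds change.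

A reaction energy is, for both members, the difference between the separate, relaxed molecules of the two sides, left-hand side subtracted from right-hand side; the four reaction energies are computed at B3LYP-D3(BJ)/def2-SVP for the gas phase; which member has the lower, that is the more negative, reaction energy is said only for differences above 1.0 kcal/mol; the same structures, optimised at B3LYP-D3(BJ)/def2-SVP, are used for both kinds of energy, and the harmonic frequencies come from that level; a molecule's zero-point-corrected energy takes in, beside the electronic energy, the energy that its harmonic vibrations keep at absolute zero.

In electronic energy, -55.1 kcal/mol is computed as the reaction energy of the acetamido member, -56.7 kcal/mol as that of the methyl member: the methyl member is lower in reaction energy by 1.6 kcal/mol.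

In the zero-point-corrected energy the reaction energy of the acetamido member is -50.1 kcal/mol and that of the methyl member -51.2 kcal/mol: a difference of 1.1 kcal/mol, and the methyl member lies lower.

Subtracting the acetamido member's reaction energy from the methyl member's gives the energy of a formal exchange: the methyl member's reaction forwards, the acetamido member's backwards.

Between electronic energy and the zero-point-corrected energy the shifts in reaction energy are +5.0 kcal/mol for the acetamido member, +5.5 kcal/mol for the methyl member; with its sign, the difference is -1.6 kcal/mol before and -1.1 kcal/mol after the change, 0.5 kcal/mol apart.

From 354 reactions of this class 381 pairs were formed and counted: a reaction energy shifts by 5.2 kcal/mol in the median, a difference by 0.3 kcal/mol (sizes only); eight in ten differences change by 0.6 kcal/mol at most; of 298 pairs with a lower member in electronic energy, that member is still the lower in the zero-point-corrected energy in 289, the other one in none, and the call is too close in 9; this pair was itself counted.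

For one more pair from the class, the difference in electronic energy serves as the estimate in the zero-point-corrected energy, to within 0.6 kcal/mol eight times out of ten; in 289 of the 298 ranked pairs the lower member stays the same; for a single reaction energy the median shift is 5.2 kcal/mol, two times the difference's 0.3 kcal/mol or more; agreement between the two settings is counted; the accuracy of the harmonic treatment is a separate matter.

The rule, applied to this pair, misses by 0.5 kcal/mol, within the 0.6 kcal/mol allowed; the methyl member stays the lower member, in electronic energy and in the zero-point-corrected energy.

How often such an estimate holds was counted on some computed cases of the class; for further cases it may hold less often.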